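Bonds to make and break, read straight off `CC[S@@:9](=O)[O:5][CH2:7][C:8]#[C:6]CC(=O)OC>>CC[S:9](=O)(=[O:5])[C:6](CC(=O)OC)=[C:8]=[CH2:7]`: C6-S9 forms and C7-O5 breaks. The step drawn here, read from left to right, is a [2,3] rearrangement of a propargyl sulfinate to an allenyl sulfone. Left side: an ethyl sulfinate ester. S9 carries the ethyl group, one doubly bonded oxygen with no label, and O5, which links it to C7. S9 is drawn as a stereocentre. C7 is a methylene carbon joined to C8, and C6 at the far end of the alkyne carries a methylene group leading to a methyl ester. Right side: an allenyl sulfone. S9 has the ethyl group, C6 and two doubly bonded oxygens, one of them O5, and no stereo mark is drawn on it. C6 keeps hold of the methylene group with the ester, and C7 is a terminal methylene end of the allene. Bond by bond in the drawing: O5-S9 is single on the left and double on the right, C8-C7 is single on the left and double on the right, and C6-C8 is triple on the left and double on the right. At the transition state the reacting atoms form a ring of five atoms: S9, O5, C7, C8 and C6. The two levels differ in how the energy is computed, not in the structures: the geometries are those of B3LYP-D3(BJ)/def2-SVP; the energies are electronic, in the gas phase; each reaction energy is taken between the reactant and the product, each at its lowest located minimum. From B3LYP-D3(BJ)/def2-SVP to ωB97M-V/def2-TZVP this step's reaction energy goes from -0.8 kcal/mol to -13.2 kcal/mol: the reaction energy shifts by -12.4 kcal/mol. Over 85 counted steps of this class, the shift has its median at -12.5 kcal/mol; -13.7 kcal/mol to -11.4 kcal/mol holds eight of ten; this step, one of those counted, lies inside that span. On a further step of the class, take 12.5 kcal/mol off the value at B3LYP-D3(BJ)/def2-SVP, and the result estimates that step's reaction energy at ωB97M-V/def2-TZVP; 1.2 kcal/mol is the margin (how far that span reaches from its median); what the margin covers is the shift's spread among the counted steps, not the error of either level. On this step: -0.8 kcal/mol less 12.5 kcal/mol gives -13.3 kcal/mol; the calculation at ωB97M-V/def2-TZVP has -13.2 kcal/mol; the two values lie 0.1 kcal/mol apart, inside the margin; without the median shift the two values lie 12.4 kcal/mol apart.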